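`C[BH-:4](C)[O+:2]=[CH:3]c1cccc(F)c1`

Two methyl groups and a hydrogen, H4, sit on boron B4, and the oxygen O2 bound to that boron is drawn with a double bond to C3, a carbon that carries one hydrogen of its own and a phenyl ring with fluorine at a meta position. The reaction as drawn is `C[BH-:4](C)[O+:2]=[CH:3]c1cccc(F)c1>>C[B:4](C)[O:2][CH2:3]c1cccc(F)c1`. The step drawn here, read from left to right, is a hydride shift from boron to carbon in the Lewis adduct of a borane and a carbonyl compound. The molecule on the left is the adduct of dimethylborane and meta-fluorobenzaldehyde, held by the B4-O2 bond, with a formal negative charge on B4 and a formal positive charge on O2. The molecule on the right is the dimethylboryl ether of meta-fluorobenzyl alcohol, and it carries no formal charges. The new bond is H4-C3, and B4-H4 is lost: H4 passes from B4 to C3. C3-O2 drops to a single bond. On the right, B4 has three bonds, to its two methyl carbons and to O2. C3 there has four partners: the former H4, the hydrogen it already had, O2 and the ring carbon. One set of geometries, optimised at B3LYP-D3(BJ)/def2-SVP, serves both levels; the comparison is of electronic energies in the gas phase; a reaction energy is the difference between the reactant and the product, each at its lowest located minimum. From B3LYP-D3(BJ)/def2-SVP to B3LYP-D3(BJ)/def2-TZVP this step's reaction energy goes from -40.6 kcal/mol to -39.9 kcal/mol, a shift of +0.7 kcal/mol. Among the 253 steps counted for this class, the shift has a median of +1.1 kcal/mol, eight of ten from +0.3 kcal/mol to +1.5 kcal/mol; this step, one of those counted, lies inside that span. For a further step in this class, the estimate of the reaction energy at B3LYP-D3(BJ)/def2-TZVP is the value at B3LYP-D3(BJ)/def2-SVP plus 1.1 kcal/mol, give or take 0.8 kcal/mol, that span's farthest reach from its median; that margin is on the change of level alone. This step by the rule: -40.6 kcal/mol plus 1.1 kcal/mol comes to -39.5 kcal/mol, where B3LYP-D3(BJ)/def2-TZVP gives -39.9 kcal/mol, a gap of 0.4 kcal/mol, inside the margin.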